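`C=C/[CH:7]=[CH:4]\[CH:9]=[CH:3]/[CH2:8]CO>>C=C[CH2:7]/[CH:4]=[CH:9]\[CH:3]=[CH:8]\CO`

`C=C/[CH:7]=[CH:4]\[CH:9]=[CH:3]/[CH2:8]C1CCC1>>C=C[CH2:7]/[CH:4]=[CH:9]\[CH:3]=[CH:8]\C1CCC1`

The two reactions shown share their class: either one, taken from left to right as drawn, is a [1,5]-sigmatropic hydrogen shift.

One change separates the two structures: the group on C8. In the hydroxymethyl member it is a methylene carbon bearing a hydroxyl, and in the cyclobutyl member it is a four-membered carbon ring, joined to C8 through one ring carbon. The left-hand side of either member is an open seven-carbon chain with three double bonds, one of them at the vinyl end. There, C8 is a saturated carbon holding H8, a second hydrogen and the group. The right-hand side is again a seven-carbon chain with three double bonds, but now C7 is the saturated carbon, and it holds the former H8. For both members, H8-C7 forms and H8-C8 breaks. C8-C3 rises to a double bond, and so does C9-C4. C3-C9 drops to a single bond, and so does C4-C7. The group stands on C8 on both sides, so it sits directly on an atom whose bonds change. On the left it shares C8 with H8; on the right it is on one end of the double bond C8-C3. C7 lies four bonds along the chain from C8.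

Only the kind of energy changes; level and medium stay B3LYP-D3(BJ)/def2-SVP and the gas phase; two reaction energies within 1.0 kcal/mol of each other are too close to call; otherwise the more negative one is named as the lower; one definition serves both members: right-hand side less left-hand side, taken between the reactant and the product, each at its lowest located minimum; neither kind of energy has structures of its own: structures and harmonic frequencies are those of B3LYP-D3(BJ)/def2-SVP; zero-point correction means adding, for each molecule, the energy that its harmonic vibrations keep at absolute zero.

Taken in electronic energy, the reaction energy is 6.7 kcal/mol in the hydroxymethyl member's case and 4.9 kcal/mol in the cyclobutyl member's; the difference comes to 1.8 kcal/mol, and the lower value belongs to the cyclobutyl member.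

In the zero-point-corrected energy the reaction energy of the hydroxymethyl member is 6.0 kcal/mol and that of the cyclobutyl member 4.4 kcal/mol; the difference comes to 1.6 kcal/mol, and the lower value belongs to the cyclobutyl member.

Subtracting the hydroxymethyl member's reaction energy from the cyclobutyl member's gives the energy of a formal exchange: the cyclobutyl member's reaction forwards, the hydroxymethyl member's backwards.

The hydroxymethyl member's reaction energy shifts by -0.7 kcal/mol between electronic energy and the zero-point-corrected energy; the cyclobutyl member's shifts by -0.5 kcal/mol; with its sign, the difference is -1.8 kcal/mol before and -1.6 kcal/mol after the change, 0.2 kcal/mol apart.

From 137 reactions of this class 206 pairs were formed and counted: the median sizes are 0.2 kcal/mol for the shift of a reaction energy and 0.1 kcal/mol for the change of a difference; in eight pairs out of ten the change stays at 0.2 kcal/mol or less; of 120 pairs with a lower member in electronic energy, that member is still the lower in the zero-point-corrected energy in 112, the other one in none, and the call is too close in 8; this pair is one of the pairs counted for the class.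

For one more pair from the class, take the difference as it stands in electronic energy and use that value in the zero-point-corrected energy: eight pairs out of ten stay within 0.2 kcal/mol; in 112 of the 120 ranked pairs the lower member stays the same; a difference changes by 0.1 kcal/mol in the median, a reaction energy on its own shifts by 0.2 kcal/mol: at least twice as much; the 0.2 kcal/mol reflects how the differences scatter, not how accurate the harmonic treatment is.

This pair's own difference changes by 0.2 kcal/mol between the two settings, within the rule's 0.2 kcal/mol; and the cyclobutyl member keeps the lower reaction energy from electronic energy to the zero-point-corrected energy.

How often such an estimate holds was counted on some computed cases of the class; for further cases it may hold less often.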